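Pair to remember: the phenyl compound `CS[C:5]1=[CH:4][C@:7]2(c3ccccc3)[CH:8]=[CH:1][C@H:9]1[C:11](=O)[O:2]2` and its trifluoromethyl partner `CS[C:5]1=[CH:4][C@@:7]2(C(F)(F)F)[CH:8]=[CH:1][C@@H:9]1[C:11](=O)[O:2]2`. Read the drawing first. The carbon ring has six atoms and two double bonds, and a two-atom lactone bridge spans it. One bridgehead is C9, which carries a hydrogen and the carbonyl carbon C11. Next to C9 sits C5, which carries the methylthio group. The other bridgehead is C7, which holds the ring oxygen O2. The one change is the group on C7: phenyl in one member, trifluoromethyl in the other. That group sits directly on an atom that gives up a bond.

The step as drawn, for the phenyl member: `CS[C:5]1=[CH:4][C@:7]2(c3ccccc3)[CH:8]=[CH:1][C@H:9]1[C:11](=O)[O:2]2>>O=[C:11]=[O:2].CS[c:5]1[cH:9][cH:1][cH:8][c:7](-c2ccccc2)[cH:4]1`. C9-C11 breaks and C7-O2 breaks, carbon dioxide leaves, and the six ring carbons end up in a benzene ring.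

The forecaster pictured positive charge building on C7 as that carbon lost its oxygen. The forecaster reasoned that a phenyl group would delocalize this charge through conjugation. A trifluoromethyl group should do the opposite and would penalize the transition state by inductive withdrawal. The forecaster also expected a stronger pull for the phenyl case from conjugation gained in the product. The forecaster concluded that the phenyl member would have the lower barrier by a moderate margin.

One convention for these notes: unless something else is named, an energy here is an electronic energy at ωB97M-V/def2-TZVP on geometries from B3LYP-D3(BJ)/def2-SVP in the gas phase, and a barrier is counted from the minimum at the reactant end of the path. The blind forecast that the phenyl member would have the lower barrier holds: the barrier in electronic energy above the minimum at the reactant end of the path at ωB97M-V/def2-TZVP//B3LYP-D3(BJ)/def2-SVP in the gas phase for the phenyl member, 13.7 kcal/mol, is lower than that for the trifluoromethyl member, 20.2 kcal/mol. As for the size of the margin, the blind forecast of 3.5 kcal/mol for the gap by which the phenyl member would lie below the other, both barriers taken in electronic energy above the minimum at the reactant end of the path at ωB97M-V/def2-TZVP//B3LYP-D3(BJ)/def2-SVP in the gas phase, came out 3.0 kcal/mol too small. To keep for later: the barrier in electronic energy above the minimum at the reactant end of the path at ωB97M-V/def2-TZVP//B3LYP-D3(BJ)/def2-SVP in the gas phase of the phenyl member lies 6.5 kcal/mol below that of the trifluoromethyl member.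

Now the two transition states, one bond at a time. The group sits on C7. The bond to look at next is therefore the one to O2. In the optimised structures, C7-O2 at the transition state of the trifluoromethyl member, 1.94 Å, is longer than that bond at the transition state of the phenyl member, 1.90 Å. The other bond that breaks joins C9 to the carbonyl carbon, at the far bridgehead from the group. For this one, C9-C11 at the transition state of the trifluoromethyl member, 1.72 Å, is longer than that bond at the transition state of the phenyl member, 1.64 Å.

For how far each bond has come, note that the bond orders are of Wiberg's kind, in the IAO basis, at B3LYP-D3(BJ)/def2-SVP. Averaged over the pair of breaking bonds, the calculation has the mean share of their change in bond order that the two breaking bonds have made at the transition state of the phenyl member, 30%, is smaller than that at the transition state of the trifluoromethyl member, 39%. The transition state is early in both members. Taking each member on its own, at the transition state of the phenyl member, C7-O2 is further along than C9-C11. On the other side, at the transition state of the trifluoromethyl member, C9-C11 is less advanced than C7-O2.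

How evenly do the two bonds change? The synchronicity at the transition state of the trifluoromethyl member, 0.65, is larger than that at the transition state of the phenyl member, 0.50.

Where the step ends: the reaction energy in electronic energy between the minima at the two ends of the path at ωB97M-V/def2-TZVP//B3LYP-D3(BJ)/def2-SVP in the gas phase for the phenyl member, -48.4 kcal/mol, is lower than that for the trifluoromethyl member, -46.5 kcal/mol.

And the C9-C11 distance at the transition state, does it go along with the barrier?

In this pair the lower barrier in electronic energy above the minimum at the reactant end of the path at ωB97M-V/def2-TZVP//B3LYP-D3(BJ)/def2-SVP in the gas phase goes with the shorter C9-C11 distance at the transition state.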